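`Br/[CH:9]=[CH:5]/[CH:1]=[CH2:7].CC(=O)[C:4](C)=[CH2:2]`

The one position that varies here is C9, the end of the diene that carries a group, and four groups are tried on it: bromo in `C=C/C=C/Br`, chloro in `C=C/C=C/Cl`, nitro in `C=C/C=C/[N+](=O)[O-]` and fluoro in `C=C/C=C/F`. The partner in all four reactions is the same molecule, `C=C(C)C(C)=O`. Two things are open. How high is the barrier for each member, and which other quantity changes from member to member along with it?

What do the four reactions share? The bromo member can stand for all of them as drawn: `Br/[CH:9]=[CH:5]/[CH:1]=[CH2:7].CC(=O)[C:4](C)=[CH2:2]>>CC(=O)[C@@:4]1(C)[C@H:9](Br)[CH:5]=[CH:1][CH2:7][CH2:2]1`. Two bonds form, C7-C2 and C9-C4, and nothing breaks. C1-C5 rises to a double bond, while C7-C1, C5-C9 and C2-C4 each drop to a single bond. At the transition state the reacting atoms form a ring of six atoms in every member. The drawn product is a six-membered ring, with C4, C9, C5, C1, C7 and C2 in sequence around it and the remaining double bond between C5 and C1.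

Where does the varied group stand relative to all this? It sits directly on C9, one of the two atoms of a new bond. The other new bond lies at the opposite end of the diene, where C7 is a methylene end that bears no group. On the partner, C2 is also a methylene end, and C4 carries a methyl group and an acetyl group. In the drawn product, then, the varied group and the acetyl group stand on neighbouring ring carbons.

How do the members group as drawn? The ring size and the bonds that change are common to all four, so the only division lies in the atom attached to C9. In the bromo, chloro and fluoro members that atom is a single halogen. In the nitro member it is a nitrogen with a formal positive charge, and one of its two oxygens has a formal negative charge.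

How high are the barriers? For the energies that come now, the level is ωB97M-V/def2-TZVP//B3LYP-D3(BJ)/def2-SVP in the gas phase and the energies are given in electronic energy, unless something else is named; a barrier is counted from the separated molecules. Two of the halogen members can stand side by side: the barrier in electronic energy above the separated molecules at ωB97M-V/def2-TZVP//B3LYP-D3(BJ)/def2-SVP in the gas phase for the bromo member, 17.4 kcal/mol, and that for the chloro member, 17.4 kcal/mol, are about the same. Next comes a 17.4 kcal/mol barrier in electronic energy above the separated molecules at ωB97M-V/def2-TZVP//B3LYP-D3(BJ)/def2-SVP in the gas phase for the fluoro member. Then there is a 16.4 kcal/mol barrier in electronic energy above the separated molecules at ωB97M-V/def2-TZVP//B3LYP-D3(BJ)/def2-SVP in the gas phase for the nitro member. The spread comes out as a range of 1.1 kcal/mol between the lowest and the highest value of the barrier in electronic energy above the separated molecules at ωB97M-V/def2-TZVP//B3LYP-D3(BJ)/def2-SVP in the gas phase in the series.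

Does the reaction energy change along with the barrier? In the calculation, in rising order of the reaction energy in electronic energy between the separate, relaxed molecules of the two sides at ωB97M-V/def2-TZVP//B3LYP-D3(BJ)/def2-SVP in the gas phase: the bromo member, -45.6 kcal/mol, and the nitro member, -45.1 kcal/mol, and the fluoro member, -44.7 kcal/mol, and the chloro member, -44.6 kcal/mol, about the same.

Where on the path does the saddle point lie? For what comes now, the bond orders are of Wiberg's kind, in the IAO basis and the charges are IAO charges, at B3LYP-D3(BJ)/def2-SVP. In the calculation, the transition state is early in all four members.

Which of the two new bonds has come further? C7-C2 is further along than C9-C4 at the transition state of the fluoro member, and at the transition state of the bromo member, C9-C4 is less advanced than C7-C2. For the remaining two, at the transition state of the chloro member, C9-C4 is less advanced than C7-C2, and at the transition state of the nitro member, C9-C4 is less advanced than C7-C2.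

How long is the new bond at the atom that carries the group? In rising order of the length of C9-C4 at the transition state: the fluoro member, 2.54 Å; the nitro member, 2.61 Å, and the chloro member, 2.62 Å, and the bromo member, 2.63 Å, about the same.

And the new bond at the opposite end of the diene? The optimised structures have a C7-C2 distance of 2.02 Å at the transition state of the bromo member and a C7-C2 distance of 2.03 Å at the transition state of the chloro member. The other two have a C7-C2 distance of 2.05 Å at the transition state of the nitro member and a C7-C2 distance of 2.07 Å at the transition state of the fluoro member.

What charge does C9 carry, the atom on which the group stands? In rising order of the charge on C9 at the transition state: the bromo member, -0.20 e; the chloro member, -0.15 e; the nitro member, -0.11 e; the fluoro member, 0.16 e.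

What about its bonding partner, C4? In rising order of the charge on C4 at the transition state: the fluoro member, -0.05 e, and the bromo member, -0.04 e, and the chloro member, -0.04 e, about the same; the nitro member, -0.01 e.

Does the charge also differ at the two methylene ends? In rising order of the charge on C7 at the transition state: the fluoro member, -0.25 e, and the bromo member, -0.24 e, and the chloro member, -0.24 e, about the same; the nitro member, -0.21 e. On C2 the optimised structures have a charge of -0.23 e on C2 at the transition state of the bromo member and a charge of -0.23 e on C2 at the transition state of the chloro member. The other two have a charge of -0.24 e on C2 at the transition state of the nitro member and a charge of -0.23 e on C2 at the transition state of the fluoro member.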